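On seeing `CCCCc1[c:4](c2c(c(OC)c1)scc2)[O-:8].C=C[CH2:3][Br:7]>>c12ccsc2c(cc(CCCC)[c:4]1[O:8][CH2:3]C=C)OC.[Br-:7]`, the forecaster pictured an attack of O8 on C3 from the side opposite the departing bromide. What happens here is a substitution of halide by an aryloxide. The substrate is a benzene ring fused to a thiophene ring. Its formal negative charge stands on O8, which is bonded to C4. One ring neighbour of C4 bears a butyl group, and the other is a fusion carbon. A methoxy group stands on the benzene ring too. In the allyl bromide, C3 bears Br7 and is joined to a vinyl group. The bond O8-C3 forms and C3-Br7 breaks.

The forecaster judged bromide a good leaving group and expected a clearly exothermic step with an early transition state. The forecaster judged C3 primary and open to attack. Its vinyl neighbour should delocalise charge as C3 becomes planar and should lower the barrier below that of a simple alkyl bromide. The forecaster argued that charge spread into the fused rings would make O8 a moderate nucleophile. The butyl group and the thiophene ring edge should add a small penalty at O8. The methoxy group and the sulfur should have only a slight effect on its donor strength. From these opposing effects the forecaster inferred a figure for the free energy barrier. The forecaster expected C3-Br7 to be stretched beyond its normal length at the transition state. O8-C3 should be long there, in an early but well-developed arrangement.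

A neural network potential named OrbMol v2 yielded energies and coordinates. The measure is gas-phase free energy (1 atm, 298 K, low modes after Grimme), from the complex of the two partners, except where stated. The energy question comes next. Attack of O8 on C3 comes with a barrier of 12.0 kcal/mol. The blind guess of 12.0 kcal/mol for the barrier turned out right to the printed digit. The path was traced from one starting conformer.

The bonds are the next subject. GFN2-xTB gave the Wiberg bond orders and the charges. What does the saddle point look like in bonding terms? The optimised structure has an O8-C3 bond order of 0.26 in the transition structure, a C3-Br7 bond order of 0.47 and a C4-O8 bond order of 1.31. The same structure has an angle O8-C3-Br7 of 165° in the transition state.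

The carbon-bromine bond is the next question. The calculation places C3-Br7 at 1.98 Å at the path's reactant end. Beside that stands C3-Br7 at 2.44 Å at the transition state, and the guess of 2.33 Å for C3-Br7 came out 0.11 Å too short. The new bond to oxygen remains. The computed structure shows O8-C3 measuring 1.44 Å at the product end. The computed geometry has O8-C3 measuring 2.12 Å in the transition structure, and the guess of 2.05 Å for O8-C3 proved 0.07 Å too short. The potential was built to copy ωB97M-V in def2-TZVPD.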